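On the reactant `FC(F)(F)O[C:3]([CH2:2][O:9][CH:5]=[CH2:8])=[CH2:4]`, one substituent stands on the reacting atoms: the trifluoromethoxy group, attached through its oxygen to C3. C3 bears no hydrogen. Its three neighbours are that oxygen, the methylene end C4, to which it is double-bonded, and the methylene carbon C2. C2 is bonded to the ether oxygen O9, and O9 is bonded on its other side to C5. C5 carries one hydrogen and is double-bonded to C8, a second methylene end. C2, C4, C5 and C8 carry hydrogen alone, so the trifluoromethoxy group is the one group that stands apart from the bare skeleton.

Laid out, the molecule is an open chain of six atoms running C4, C3, C2, O9, C5, C8, with a carbon-carbon double bond at each end of the chain and the ether oxygen inside it.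

In one step the two ends of this chain join and the chain is cut at its ether link: C8-C4 forms and O9-C2 breaks. The double bonds move in the same step. On the carbon side, C3-C4 drops to a single bond and C2-C3 rises to a double bond. On the oxygen side, C8-C5 drops to a single bond and C5-O9 rises to a double bond.

The product `[CH2:2]=[C:3]([CH2:4][CH2:8][CH:5]=[O:9])OC(F)(F)F` is again an open chain, now an aldehyde. C5, with its one hydrogen, is the aldehyde carbon and O9 its oxygen. C8 and C4 are two methylene groups in a row, linking the aldehyde carbon to C3. C3 keeps the trifluoromethoxy group, and C2 is now the methylene end of the alkene at C3.

For this reaction's class there is a card, counted over 55 reactions that we computed ourselves; as drawn, each is a Claisen-type [3,3]-sigmatropic rearrangement of an allyl vinyl or allyl aryl ether, sulfide or amine, and each has a path that joins its two ends; all of them are computed here along the path that passes through a chair-shaped saddle point, and start from a 5-substituted allyl vinyl ether. A barrier counts from the minimum at the reactant end of the path; all energies are electronic, at ωB97M-V/def2-TZVP//B3LYP-D3(BJ)/def2-SVP in the gas phase. From 26.8 kcal/mol to 32.8 kcal/mol run the middle eight tenths of the card's barriers; the median of all is 30.3 kcal/mol. Tried on its own members, each left out in turn, the median of the others misses the calculated barrier by 1.9 kcal/mol on the mean; 62% of these estimates lie within two kcal/mol. Left out in its turn, this reaction is given 30.3 kcal/mol. Computed for this reaction itself, the barrier is 31.5 kcal/mol. That lies inside the span of the card's middle eight tenths. The estimate came out 1.2 kcal/mol too low, a miss smaller than the card's mean error of 1.9 kcal/mol. At the saddle point, for C8-C4 the card's middle eight tenths run from 2.24 Å to 2.38 Å, the card's estimate is 2.33 Å, the calculated length 2.30 Å; for O9-C2 the card's middle eight tenths run from 1.82 Å to 1.93 Å, the card's estimate is 1.90 Å, the calculated length 1.88 Å. By how far its bonds have changed, this is a central transition state.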